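Start with the drawing. Both reactions use the same alkene, `C/[CH:4]=[CH:2]\C(F)(F)F`, with a methyl group on C4 and a trifluoromethyl group on C2. The nitrone partner is either `[CH2:9]=[N+:8]([O-:7])c1ccccc1` or `[CH2:9]=[N+:8]([O-:7])CC(=O)OC`. In each nitrone, C9 is the methylene end, O7 is the oxygen end, and N8 stands between them. The one change is the group on N8: phenyl in one member, (methoxycarbonyl)methyl in the other. N8 gains no new bond of its own, but it is bonded to C9 and O7, the two nitrone atoms that do. Two bonds form, C9-C2 and O7-C4, while C9-N8 and C2-C4 drop to single bonds. The products have a five-membered ring.

The forecaster reasoned that a phenyl ring on N8 would share its electrons with the dipole. That sharing should be partly lost as the dipole bends on the way to the transition state. The forecaster thought the saturated (methoxycarbonyl)methyl arm would have nothing of the kind to lose. It expected the (methoxycarbonyl)methyl member to have the lower barrier, and it guessed a size for the gap.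

Here the level is ωB97M-V/def2-TZVP//B3LYP-D3(BJ)/def2-SVP in the gas phase, energies are told in electronic energy and a barrier is measured from the separated molecules, save where something else is named. The blind forecast that the (methoxycarbonyl)methyl member would have the lower barrier does not hold: the barrier in electronic energy above the separated molecules at ωB97M-V/def2-TZVP//B3LYP-D3(BJ)/def2-SVP in the gas phase for the phenyl member, 6.4 kcal/mol, is lower than that for the (methoxycarbonyl)methyl member, 7.9 kcal/mol. As for the size of the gap, the blind forecast of 2.5 kcal/mol for the gap by which the (methoxycarbonyl)methyl member would lie below the other, both barriers taken in electronic energy above the separated molecules at ωB97M-V/def2-TZVP//B3LYP-D3(BJ)/def2-SVP in the gas phase, came out 4.0 kcal/mol too large. In the calculation, the barrier in electronic energy above the separated molecules at ωB97M-V/def2-TZVP//B3LYP-D3(BJ)/def2-SVP in the gas phase of the (methoxycarbonyl)methyl member lies 1.5 kcal/mol above that of the phenyl member.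

Now to the transition states, both on the endo path, with five reacting atoms in the ring. Bond orders are Wiberg bond orders in the IAO basis, at B3LYP-D3(BJ)/def2-SVP. The group on N8 stands one bond from O7. Take O7-C4 to begin with. O7-C4 stands at 33% of its change in bond order at the transition state of the phenyl member, while O7-C4 stands at 38% of its change in bond order at the transition state of the (methoxycarbonyl)methyl member.

Next, set the two forming bonds against each other within each member. C9-C2 and O7-C4 are about equally far along at the transition state of the phenyl member. O7-C4 and C9-C2 are about equally far along at the transition state of the (methoxycarbonyl)methyl member. Across the pair, the two members are about the same in the mean share of their change in bond order that the two forming bonds have made, the share of its change in bond order that C9-C2 has made and the synchronicity, all at the transition state. On the position along the path, the transition state is early in both members.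

The step ends at `C[C@@H]1ON(c2ccccc2)C[C@@H]1C(F)(F)F` or `COC(=O)CN1C[C@@H](C(F)(F)F)[C@@H](C)O1`, and the reaction energy in electronic energy between the separate, relaxed molecules of the two sides at ωB97M-V/def2-TZVP//B3LYP-D3(BJ)/def2-SVP in the gas phase for the phenyl member, -40.7 kcal/mol, and that for the (methoxycarbonyl)methyl member, -40.1 kcal/mol, are about the same.

Last comes the comparison at the level used for the geometries, where the barrier in electronic energy above the separated molecules at B3LYP-D3(BJ)/def2-SVP in the gas phase for the (methoxycarbonyl)methyl member, 1.0 kcal/mol, is higher than that for the phenyl member, -0.5 kcal/mol.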